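In `[CH2-:5][N+:7]#[C:1]C` a methyl group sits on C1, and N7 links C1 to the methylene end C5. In `[CH:8]#[C:3]OC` a methoxy group sits on C3, and C8 at the other end of the triple bond carries one hydrogen. The whole step is `C[C:1]#[N+:7][CH2-:5].CO[C:3]#[CH:8]>>CO[C:3]1=[CH:8][CH2:5][N:7]=[C:1]1C`. The step drawn here, read from left to right, is a 1,3-dipolar cycloaddition of a nitrile ylide to an alkyne. Two new bonds form, C1-C3 and C5-C8. The product `COC1=CCN=C1C` holds a ring of five atoms.

What should the climb to these bonds cost? The forecaster reasoned that a nitrile ylide would react with a low barrier. It reasoned that the methoxy group on C3 would make the alkyne a poorer electron acceptor. The forecaster judged that joining C5 to C8 and C1 to C3 would be the electronically mismatched pairing. The forecaster expected a barrier modestly above that of a plain alkyne. The forecaster reasoned that two sigma bonds would be gained at the expense of one alkyne pi bond. It argued that quenching the dipole would add to this gain, so the reaction should be strongly exothermic.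

How high is the barrier in the calculation? Unless the sentence names something else, read every energy as electronic energy at ωB97M-V/def2-TZVP on geometries from B3LYP-D3(BJ)/def2-SVP in the gas phase and every barrier as measured from the separated molecules. On that convention the calculation gives a barrier that comes to 6.7 kcal/mol above the separated molecules, in electronic energy at ωB97M-V/def2-TZVP//B3LYP-D3(BJ)/def2-SVP in the gas phase. The blind forecast of 9.0 kcal/mol for the barrier in electronic energy above the separated molecules at ωB97M-V/def2-TZVP//B3LYP-D3(BJ)/def2-SVP in the gas phase proved 2.3 kcal/mol too high.

From where is the climb counted? The count can also start at the complex that the two molecules form, and this start gives a barrier that comes to 11.0 kcal/mol above the complex of the two partners, in electronic energy at ωB97M-V/def2-TZVP//B3LYP-D3(BJ)/def2-SVP in the gas phase. Counted from the complex of the two partners the barrier in electronic energy at B3LYP-D3(BJ)/def2-SVP in the gas phase is 5.9 kcal/mol higher than counted from the separated molecules. One caution: in a basis of this size each partner borrows the other's basis functions once the two are close, which lowers the complex and the transition state by a few kcal/mol against the separated molecules (basis-set superposition).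

What do other methods give for the same structures? The barrier in electronic energy above the separated molecules in the gas phase, always with the saddle point and the minima on both sides as optimised at B3LYP-D3(BJ)/def2-SVP, comes to 4.4 kcal/mol at B3LYP-D3(BJ)/def2-SVP, 6.0 kcal/mol at B3LYP-D3(BJ)/def2-TZVP, 7.1 kcal/mol at ωB97X-D/6-311+G(d,p), 6.4 kcal/mol at ωB97X-D/def2-SVP and 6.7 kcal/mol at ωB97M-V/def2-TZVP. The shifts against the level of the geometries come one at a time. Set against B3LYP-D3(BJ)/def2-SVP, B3LYP-D3(BJ)/def2-TZVP//B3LYP-D3(BJ)/def2-SVP raises the barrier, counted from the separated molecules, by 1.6 kcal/mol; both barriers are in electronic energy in the gas phase. Set against B3LYP-D3(BJ)/def2-SVP, ωB97X-D/def2-SVP//B3LYP-D3(BJ)/def2-SVP raises the barrier, counted from the separated molecules, by 2.0 kcal/mol; both barriers are in electronic energy in the gas phase. Set against B3LYP-D3(BJ)/def2-SVP, ωB97X-D/6-311+G(d,p)//B3LYP-D3(BJ)/def2-SVP raises the barrier, counted from the separated molecules, by 2.7 kcal/mol; both barriers are in electronic energy in the gas phase.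

What happens once a continuum surrounds the molecules? Two models of one solvent come here, then two models of another. Going from the gas phase to a conductor-like polarizable continuum model of acetonitrile at B3LYP-D3(BJ)/def2-SVP, in electronic energy, raises the barrier, counted from the separated molecules, by 1.8 kcal/mol, and going from the gas phase to the SMD (solvation model based on density) continuum model of acetonitrile at B3LYP-D3(BJ)/def2-SVP, in electronic energy, raises the barrier, counted from the separated molecules, by 1.3 kcal/mol. Going from the gas phase to a conductor-like polarizable continuum model of toluene at B3LYP-D3(BJ)/def2-SVP, in electronic energy, moves the barrier, counted from the separated molecules, by 1.0 kcal/mol: the two values count as about the same, and going from the gas phase to the SMD (solvation model based on density) continuum model of toluene at B3LYP-D3(BJ)/def2-SVP, in electronic energy, moves the barrier, counted from the separated molecules, by 0.9 kcal/mol: the two values count as about the same.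

Where does the step lead?

The step has a reaction energy that comes to -107.3 kcal/mol between the separate, relaxed molecules of the two sides, in electronic energy at ωB97M-V/def2-TZVP//B3LYP-D3(BJ)/def2-SVP in the gas phase. The blind forecast of -62.0 kcal/mol for the reaction energy in electronic energy between the separate, relaxed molecules of the two sides at ωB97M-V/def2-TZVP//B3LYP-D3(BJ)/def2-SVP in the gas phase proved 45.3 kcal/mol too high. The path shows a reaction energy that comes to -103.0 kcal/mol between the minima at the two ends of the path, in electronic energy at ωB97M-V/def2-TZVP//B3LYP-D3(BJ)/def2-SVP in the gas phase. The path also shows a reaction energy that comes to -97.5 kcal/mol between the minima at the two ends of the path, in electronic energy at B3LYP-D3(BJ)/def2-SVP in the gas phase.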